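The question is how the step `C[N-:7][N+:4]#[C:5]c1ccc([N+](=O)[O-])cc1.CC[C:9]#[CH:2]>>CC[c:9]1[n:7](C)[n:4][c:5](-c2ccc([N+](=O)[O-])cc2)[cH:2]1` runs along its path, where its transition state lies and how high its barrier stands.

At the reactant end stand two separate molecules. One is `C[N-:7][N+:4]#[C:5]c1ccc([N+](=O)[O-])cc1`. Its reacting part is a chain of three atoms: C5 carries the nitrophenyl ring and is triply bonded to N4, N4 bears the formal positive charge, and N7 bears the formal negative charge and the methyl group. The other is `CC[C:9]#[CH:2]`, with a triple bond between C2 and C9; C2 carries the terminal hydrogen and C9 carries the ethyl group.

The step drawn here, read from left to right, is a 1,3-dipolar cycloaddition of a nitrile imine to an alkyne.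

Reading the two sides of the drawing against each other, two bonds must form: C5-C2 joins the carbon end of the chain to the hydrogen-bearing alkyne carbon, and N7-C9 joins the nitrogen end to the ethyl-bearing alkyne carbon. Every atom of the two molecules stays in the product. C5-N4 and C2-C9, each drawn triple on the left, stand as bonds of the ring on the right. The drawn product `CC[c:9]1[cH:2][c:5](-c2ccc([N+](=O)[O-])cc2)[n:4][n:7]1C` has a five-membered ring with two neighbouring nitrogens. N7 keeps its methyl group, C9 its ethyl group, C5 its nitrophenyl ring and C2 its hydrogen, so the methyl and ethyl groups sit on neighbouring ring atoms, and C2 stands between C9 and C5.

For the energies, unless the sentence names something else, read every energy as electronic energy at B3LYP-D3(BJ)/def2-SVP in the gas phase and every barrier as measured from the complex of the two partners. For the bonds, bond orders are Wiberg bond orders in the IAO basis.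

The atoms to look at are C5 with C2 and N7 with C9, the pairs that must join. The point at 3% of the stretch of the path in which the bonds change has an electronic energy at B3LYP-D3(BJ)/def2-SVP in the gas phase of 9.3 kcal/mol above the complex of the two partners, with 2.55 Å for C5-C2 (bond order 0.08), 2.67 Å for N7-C9 (0.07).

Where does the transition state lie? The transition state lies at 19% of the stretch of the path in which the bonds change.

How high is the barrier? The calculation gives an 11.3 kcal/mol barrier above the complex of the two partners, in electronic energy at B3LYP-D3(BJ)/def2-SVP in the gas phase. Beside it stands a 12.7 kcal/mol barrier above the complex of the two partners, in electronic energy at ωB97M-V/def2-TZVP//B3LYP-D3(BJ)/def2-SVP in the gas phase.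

Is this transition state early or late? At the transition state the two forming bonds stand, on average, at 15% of their change in bond order; under 40% counts as early and over 60% as late, so it is early; the per cent of the stretch measures something else, the place on the way.

Along the path the bonds change in one stage.

Look once more at C5-C2 and N7-C9, the two bonds that close the ring. The point at 97% of the stretch of the path in which the bonds change has an electronic energy at B3LYP-D3(BJ)/def2-SVP in the gas phase of 78.9 kcal/mol below the complex of the two partners, with 1.47 Å for C5-C2 (bond order 1.22), 1.49 Å for N7-C9 (1.14).

The point at 97% of that stretch is not the path's end: its energy stands 27.7 kcal/mol above the minimum at the product end of the path. The step has a reaction energy that comes to -106.6 kcal/mol between the minima at the two ends of the path, in electronic energy at B3LYP-D3(BJ)/def2-SVP in the gas phase.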